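What could a forecaster see here? It saw the reaction as drawn, `c1(OC)ccccc1S(=O)(/C=C/c1[c:4](nc(cc1)Cl)[Cl:1])=O.c1[c:3](cccc1)[O-:2]>>c1(/C=C/S(c2c(cccc2)OC)(=O)=O)[c:4](nc(Cl)cc1)[O:2][c:3]1ccccc1.[Cl-:1]`, and it was told which bonds change: C4-O2 forms and C4-Cl1 breaks. What it could not see was any number of the calculation. The drawing shows an attack by an anion on an aromatic carbon that bears a halogen. What has to be reasoned out from so little? A barrier has to be named, and so do the lengths of C4-O2 and C4-Cl1 at the saddle point.

The forecaster reasoned that C4 was strongly activated. It thought the ring nitrogen beside C4 could take up negative charge, and it thought the vinyl sulfone group on the neighbouring carbon would withdraw electrons. Against that, the forecaster judged phenoxide a fairly weak nucleophile. It expected the attack to force C4 out of planarity, at a cost in energy. It also expected the contacts that held the partners together to be partly given up. The forecaster assumed only a small entropic penalty for partners associated beforehand. For the transition state the forecaster pictured a tetrahedral-like arrangement at C4. It expected the forming C4-O2 bond to be well advanced. It expected C4-Cl1 to be stretched only moderately, since charge would be delocalised into the ring and chloride would have only begun to depart.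

What has to be known to test this? Energies come first, and their basis needs stating. The origin of both geometries and energies is the neural network potential OrbMol v2. Energies are gas-phase free energy (298 K and 1 atm, low modes treated after Grimme), counted from the complex of both partners. What separates the two sides of the step? The balance comes out as a reaction energy that comes to -22.4 kcal/mol from start to end of the path, with the products together as one complex. And how high is the saddle point? The calculation gives a barrier of 11.1 kcal/mol. The blind forecast of 14.0 kcal/mol for the barrier ended up 2.9 kcal/mol too high. One arrangement and conformer of the partners was followed, and a lower one is not ruled out.

Now the bonds, and a definition is needed before any of them can be judged. GFN2-xTB yielded both the charges and the Wiberg bond orders. What do the three bonds around the reacting oxygen and carbon look like at the transition state? The computed structure carries a bond order of 0.41 for C4-O2 at the saddle point, a bond order of 0.93 for C4-Cl1 and a bond order of 1.20 for C3-O2.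

Bond orders leave the distances open, so what are they? Two lengths describe the bond that forms: C4-O2 at 1.38 Å at the path's product end and C4-O2 at 1.90 Å at the saddle. The guess of 1.87 Å for C4-O2 ended up 0.03 Å too short. The bond that breaks needs the same pair of pictures, and the optimised structures have C4-Cl1 at 1.74 Å at the reactant end of the path and C4-Cl1 at 1.77 Å at the transition state. The forecast of 2.05 Å for C4-Cl1 was 0.28 Å too long. The potential imitates ωB97M-V with def2-TZVPD. To agree with DFT on steps of this kind, the energy of the saddle point was lowered by three tenths of a kcal/mol.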